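Question: how high is the barrier, and what does the transition state look like, when `C[C@@H]1OC[C@H](C)O1` gives up methane from its acetal carbon, as written in `C[C@H]1C[O:6][C@@H:4]([CH3:8])[O:7]1>>C[C@H]1C[O+:6]=[C-:4][O:7]1.[CH4:8]`?

The forecaster thought at once of an elimination in which a single carbon sheds two of its substituents. As drawn, C4 in the reactant carries O6, O7, H4 and the methyl carbon C8. In the products C4 keeps only the two ring oxygens. Between the two drawings C4-H4 breaks, C4-C8 breaks, and C8-H4 forms. The three atoms C4, C8 and H4 make up a ring of three atoms at the transition state.

The forecaster reasoned that the lone pairs on the two oxygens would support the divalent carbon in the product. It reasoned that this support should keep the barrier below that of methane loss from a simple alkane. The forecaster argued that two strong bonds at C4 would have to be largely broken before the new bond to hydrogen could pay anything back, so it expected the cost to remain very high. From the same argument the forecaster concluded that the transition state would be late. It expected C4-C8 to be stretched well beyond a normal single bond there. It pictured H4 as lifted clearly off C4, so that the C4-H4 distance should be much longer than in the reactant.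

The data set of Grambow, Pattanaik and Green reports no path followed down from this saddle point; it checked that the motion of the imaginary mode fits the bonds that change. The saddle point and the energies at ωB97X-D3/def2-TZVP are the set's: electronic energies in the gas phase, each side as the set optimised it, the molecules of a side together as one complex. Ours, at B3LYP-D3(BJ)/def2-SVP on the set's geometries, are the bond orders (Wiberg, IAO basis), the IAO charges and any energy named at that level.

The geometry comes next. In the reactant the calculation gives a C4-H4 distance of 1.10 Å in the reactant and a C4-C8 distance of 1.50 Å. At the saddle point it gives lengths of 1.56 Å for C8-H4 and 1.14 Å for C4-H4 and 2.22 Å for C4-C8 at the transition state. The vibrational analysis there gives a single imaginary frequency of 1438i cm-1. On the two contacts of the hydrogen: C4-H4 at the transition state, 1.14 Å, is shorter than C8-H4, 1.56 Å.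

The bond orders describe the same picture. On the two breaking bonds: the bond order of C4-C8 at the transition state, 0.59, is smaller than that of C4-H4, 0.72. On how far each has come: C4-C8 has made 42% of its change in bond order at the transition state, and C4-H4 has made 21% of its change in bond order. For the forming bond, C8-H4 has made 20% of its change in bond order. Over all of them, on average the three forming and breaking bonds stand at 27% of their change in bond order. The two ring bonds at C4 show a bond order of 1.12 for O6-C4 and a bond order of 1.13 for C4-O7.

Now the energies. The calculation gives an 86.2 kcal/mol barrier above the reactant. For the step as a whole it gives a reaction energy of 36.8 kcal/mol. The back reaction has a reverse barrier above the products' complex that comes to 49.4 kcal/mol.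

The verdicts, item by item. On the carbon-carbon distance: the blind forecast of 2.15 Å for C4-C8 at the transition state came out 0.07 Å too short, which counts as a hit. On the carbon-hydrogen distance: the forecast of 1.45 Å for C4-H4 came out 0.31 Å too long. On the position of the saddle point: the blind forecast that the transition state would be late does not hold: the transition state is early. On the height: the blind forecast of 78.0 kcal/mol for the barrier came out 8.2 kcal/mol too low.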